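Which bonds have to be made and which are gone in the step `N#CC[N:1]=[N+:6]=[N-:9].c1ccc([C:4]#[CH:7])nc1>>N#CC[n:1]1[n:6][n:9][c:4](-c2ccccn2)[cH:7]1`, and what sits at the reacting atoms? As drawn, from left to right, this step is a 1,3-dipolar cycloaddition of an azide to an alkyne. The bonds N1-C7 and N9-C4 have to be made, and no pair of bonded atoms comes apart. On the left stand two molecules. The first, `N#CC[N:1]=[N+:6]=[N-:9]`, is an organic azide: a chain of three nitrogens, N1, N6 and N9, with a formal positive charge on N6 and a formal negative charge on N9. A methylene group links N1 to a cyano group. The second, `[CH:7]#[C:4]c1ccccn1`, is a terminal alkyne with the triple bond C7-C4: C7 carries a hydrogen, and C4 carries a pyridine ring through the ring carbon next to the ring nitrogen. On the right stands one molecule, `N#CC[n:1]1[cH:7][c:4](-c2ccccn2)[n:9][n:6]1`, with a new five-membered triazole ring beside the pyridine ring and no formal charges. The new bond N1-C7 joins the substituted end of the azide to the alkyne carbon that carries the hydrogen. The new bond N9-C4 joins the negatively charged end of the azide to the carbon that carries the pyridine ring. C7-C4 is a triple bond on the left and a ring bond on the right, and N6-N9 is a bond of the azide chain on the left and a ring bond on the right. In this class two molecules become one; the two reaction energies told here are taken between the separate, relaxed molecules of the two sides, as the product side's energy less the reactant side's; geometries, harmonic frequencies and energies are all computed at B3LYP-D3(BJ)/def2-SVP in the gas phase. This step's reaction energy: -79.5 kcal/mol in electronic energy, -74.6 kcal/mol with zero-point energy; the correction is +4.9 kcal/mol. The correction is a change in zero-point energy, the energy that every vibration keeps even at absolute zero: where two molecules join, part of their translation and rotation turns into new vibrations, which add to the product side's zero-point energy. Leaving the class aside and counting all 22,029 computed steps in which two molecules become one, none larger than 28 non-hydrogen atoms, the median of the corrections is +4.5 kcal/mol and four in five fall between +3.4 kcal/mol and +5.6 kcal/mol; for a step whose class is not counted, that gives: electronic reaction energy plus 4.5 kcal/mol, margin 1.1 kcal/mol. That margin comes from the classes counted, most of them cycloadditions, and holds less often outside them. In this class by itself 427 steps are counted: a median correction of +4.9 kcal/mol, with four in five from +4.3 kcal/mol to +5.3 kcal/mol; the step told here stands inside that range. Knowing the class sharpens the estimate: add 4.9 kcal/mol to the electronic reaction energy of a further step to reach the one with zero-point energy, margin 0.6 kcal/mol (how far that range reaches from its median); what the margin covers is the correction's spread, not the error of a reaction energy. For this step the count of molecules alone leads to -75.0 kcal/mol, the calculation to -74.6 kcal/mol: a gap of 0.4 kcal/mol, inside the count's margin of 1.1 kcal/mol. With the class's median, -79.5 kcal/mol plus 4.9 kcal/mol, the estimate for this step, -74.6 kcal/mol, meets the computed value to the tenth; here the class's rule comes nearer.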